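Let us start with what the forecaster could see, and what not. It had the drawn structures, the list of bonds that change, and the question; it had no number of the calculation. On the board the reactant is `C[C:1](=[C:8]=O)/[C:7](C)=[CH:9]/N` and the product is `C[C@@:1]12[C:8](=O)[C@:7]1(C)[C@H:9]2N`.

We read the drawing ourselves. C1 carries a methyl group and is doubly bonded to C8, which is doubly bonded to oxygen. C1 is singly bonded to C7, which carries the other methyl group and is doubly bonded to C9, and C9 bears the amino group. In the product C1-C9 forms and C7-C8 forms. C1-C8 drops to a single bond, and C7-C9 drops to a single bond. The result is a pair of three-membered rings that share the C1-C7 edge, with the carbonyl carbon C8 as one bridge and C9 as the other.

Now the forecast. The forecaster reasoned that the amino group on C9 makes C7 the nucleophilic carbon. It reasoned that C8 would be the electrophilic partner, so that the contact of C7 with C8 should come first. The closure between C1 and C9 was expected to trail, since the forecaster pictured it as a bridging across a ring already being made. So the forecaster expected one elementary event with two unequal new bonds, the C7 to C8 distance being guessed as the shorter of the two. On the energy, the forecaster thought that the product would store much energy in its small rings and that both pi systems would have to twist out of conjugation. The barrier should therefore be large, though the forecaster held that the push of the amino group would keep it within reach. From the costly product the forecaster inferred that the saddle point should look like the product.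

What does the calculation give for the geometry? The reacting atoms form a ring of four atoms, and the saddle point shows C1-C9 at 2.17 Å and C7-C8 at 1.61 Å at the transition state. For scale, the finished bonds are C1-C9 at 1.52 Å at the product end of the path and C7-C8 at 1.45 Å. To ask how far each bond has come we need a convention: the charges are IAO charges and the bond orders are of Wiberg's kind, in the IAO basis. By that count C7-C8 stands at 67% of its change in bond order at the transition state, while C1-C9 stands at 31% of its change in bond order. The calculation also gives on average the two forming bonds stand at 49% of their change in bond order, along with a synchronicity of 0.63 at the transition state. As for the course of events, the path has a single stage, and along the path C1-C9 lags behind C7-C8.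

The charges tell us how much polarity develops. On the carbonyl carbon the calculation gives a charge of 0.39 e on C8 at the reactant end of the path and a charge of 0.32 e on C8 at the transition state. On the amino-bearing carbon it gives a charge of -0.04 e on C9 at the reactant end of the path and a charge of 0.06 e on C9 at the transition state.

Now the energies, and again a convention comes with them: barriers are counted from the minimum at the reactant end of the path; unless something else is named they are given in electronic energy, in the gas phase, at B3LYP-D3(BJ)/def2-SVP. The calculation gives a reaction energy of 21.2 kcal/mol in electronic energy between the minima at the two ends of the path at B3LYP-D3(BJ)/def2-SVP in the gas phase. For the climb we compare three functionals: on this one geometry the barrier in electronic energy above the minimum at the reactant end of the path in the gas phase comes to 43.0 kcal/mol at M06-2X/def2-TZVP, 44.6 kcal/mol at ωB97M-V/def2-TZVP and 43.2 kcal/mol at B3LYP-D3(BJ)/def2-SVP.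

That leaves the guesses, one by one. On the height of the climb, the blind forecast of 38.0 kcal/mol for the barrier in electronic energy above the minimum at the reactant end of the path at B3LYP-D3(BJ)/def2-SVP in the gas phase came out 5.2 kcal/mol too low. On the distance across the ring, the blind forecast of 2.30 Å for C1-C9 at the transition state came out 0.13 Å too long, which counts as a hit. On the bond to the carbonyl carbon, the forecast of 2.00 Å for C7-C8 came out 0.39 Å too long. On the place of the saddle point along the path, the blind forecast that the transition state would be late does not hold: the saddle point is central.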